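What has to be known before anything can be said about this step? Start with what is drawn: `[H]/[O+]=[C-:7]\[NH:5][CH:8]=C>>[H]/[N:5]=[C:7](/O)[CH:8]=C`. On the left, C7 holds the formal negative charge and has two neighbours: N5 and an oxygen that bears a hydrogen and the formal positive charge, joined to C7 by a double bond. N5 carries one hydrogen and stands between C7 and C8. C8 belongs to a vinyl group, its carbon-carbon double bond running to a methylene end. On the right, the formal charges are gone, the oxygen stands as a hydroxyl group on C7, N5 keeps its hydrogen, and the vinyl group sits on C7.

Setting the two sides next to each other shows which bonds are at stake. C7-C8 forms, C8-N5 breaks, and C7-N5, drawn single on the left, rises to a double bond. The vinyl group has moved from N5 to C7, and at the transition state the reacting atoms C7, N5 and C8 form a ring of three atoms.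

That much can be read from the drawing. What it leaves open has to be asked. Does the path run through at one go, or does it pause at an intermediate? Where along it does the transition state lie? Do the two bonds change together or one after the other? How high is the climb, and where does the product end stand relative to the reactant end?

Each of these needs a number, and each number needs a convention. Energies are given in electronic energy at B3LYP-D3(BJ)/def2-SVP in the gas phase, unless something else is named, and a barrier is counted from the minimum at the reactant end of the path. Bonds need a convention as well: the charges are IAO charges and the bond orders are of Wiberg's kind, in the IAO basis. As for the course of the path, the path runs in one stage.

Now to the molecule. The atom to watch is C8, with its distances to C7 and to N5. Where do they stand on the climb? 24% into the stretch of the path in which the bonds change, the electronic energy at B3LYP-D3(BJ)/def2-SVP in the gas phase stands at 33.7 kcal/mol above the minimum at the reactant end of the path; C7-C8 is 2.00 Å long (bond order 0.16), C8-N5 is 1.47 Å long (0.96).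

The next thing to look for is the saddle point. Where does it lie? The transition state lies at 60% of the stretch of the path in which the bonds change, and judged by how far the bond changes have come, the transition state is central. What does it take to reach it? The climb comes out as a barrier of 53.1 kcal/mol in electronic energy above the minimum at the reactant end of the path at B3LYP-D3(BJ)/def2-SVP in the gas phase. Is one level of theory enough to trust that height? A second level, on the same geometry, gives a barrier of 52.0 kcal/mol in electronic energy above the minimum at the reactant end of the path at ωB97M-V/def2-TZVP//B3LYP-D3(BJ)/def2-SVP in the gas phase.

Which of the two bonds has come further at the saddle point? At the transition state, C8-N5 is less advanced than C7-C8. And how do the two stand across the whole stretch? C7-C8 reaches half of its change at 53% of the stretch of the path in which the bonds change, and C8-N5 reaches half of its change at 64% of that stretch.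

One more look at C8 and its two neighbours is needed, this time beyond the saddle point. What is left of the link to N5 there, and what has become of the link to C7? 97% into the stretch of the path in which the bonds change, the electronic energy at B3LYP-D3(BJ)/def2-SVP in the gas phase stands at 20.4 kcal/mol above the minimum at the reactant end of the path; C7-C8 is 1.54 Å long (bond order 0.97), C8-N5 is 2.03 Å long (0.11). The point at 97% of that stretch is not the path's end: its energy stands 59.4 kcal/mol above the minimum at the product end of the path. The step has a reaction energy in electronic energy between the minima at the two ends of the path at B3LYP-D3(BJ)/def2-SVP in the gas phase that comes to -39.0 kcal/mol.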